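Two bonds have to be made in `C[N:5]=[N+:2]=[N-:3].C/[CH:9]=[CH:1]\C1OCCO1>>C[N:5]1[N:2]=[N:3][C@H:9](C)[C@@H:1]1C1OCCO1`: N5-C1 and N3-C9. Of the bonds already there, N5-N2 drops to a single bond and C1-C9 drops to a single bond.

As drawn, from left to right, this step is a 1,3-dipolar cycloaddition of an azide to an alkene.

In the drawn product, N5 carries the methyl group of the azide, C9 carries the methyl group of the alkene, and C1 carries the ring with two oxygens. N5, N2, N3, C9 and C1 close a new ring of five atoms.

Where was the saddle point found? In the calculation, the saddle point and the minima on both sides were optimised at B3LYP-D3(BJ)/def2-SVP, and at the saddle point the reacting atoms form a ring of five atoms. Every other level here is a single point on those geometries.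

That leaves the energies open. What does each other level do to the barrier? What does the barrier come to at each? And what reaction energy belongs to each level? Energies are given in electronic energy at B3LYP-D3(BJ)/def2-SVP in the gas phase and a barrier is counted from the separated molecules, unless something else is named.

Begin with the shifts. In electronic energy in the gas phase, the change from B3LYP-D3(BJ)/def2-SVP to B3LYP/6-31G(d)//B3LYP-D3(BJ)/def2-SVP raises the barrier, counted from the separated molecules, by 7.1 kcal/mol. Another functional on the basis set of the geometry's own level comes next: in electronic energy in the gas phase, the change from B3LYP-D3(BJ)/def2-SVP to PBE0-D3(BJ)/def2-SVP//B3LYP-D3(BJ)/def2-SVP moves the barrier, counted from the separated molecules, by 0.0 kcal/mol: the two values count as about the same. The remaining two levels share one functional and differ in basis set. For the first of them, in electronic energy in the gas phase, the change from B3LYP-D3(BJ)/def2-SVP to M06-2X/6-311+G(d,p)//B3LYP-D3(BJ)/def2-SVP raises the barrier, counted from the separated molecules, by 5.7 kcal/mol. For the second, in electronic energy in the gas phase, the change from B3LYP-D3(BJ)/def2-SVP to M06-2X/def2-TZVP//B3LYP-D3(BJ)/def2-SVP raises the barrier, counted from the separated molecules, by 9.4 kcal/mol.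

What, then, is the barrier at each level? The starting point is an 11.4 kcal/mol barrier at B3LYP-D3(BJ)/def2-SVP in the gas phase, in electronic energy, above the separated molecules. Taking the levels in the same order, the first single point gives an 18.5 kcal/mol barrier at B3LYP/6-31G(d)//B3LYP-D3(BJ)/def2-SVP in the gas phase, in electronic energy, above the separated molecules. The second gives an 11.4 kcal/mol barrier at PBE0-D3(BJ)/def2-SVP//B3LYP-D3(BJ)/def2-SVP in the gas phase, in electronic energy, above the separated molecules. The third gives a 17.1 kcal/mol barrier at M06-2X/6-311+G(d,p)//B3LYP-D3(BJ)/def2-SVP in the gas phase, in electronic energy, above the separated molecules. The fourth gives a 20.8 kcal/mol barrier at M06-2X/def2-TZVP//B3LYP-D3(BJ)/def2-SVP in the gas phase, in electronic energy, above the separated molecules.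

And the energy of the whole step, from the two reactants to the product? The geometry's own level has a reaction energy of -32.8 kcal/mol at B3LYP-D3(BJ)/def2-SVP in the gas phase, in electronic energy, between the separate, relaxed molecules of the two sides. For the first single point, the calculation has a reaction energy of -26.4 kcal/mol at B3LYP/6-31G(d)//B3LYP-D3(BJ)/def2-SVP in the gas phase, in electronic energy, between the separate, relaxed molecules of the two sides. The second brings a reaction energy of -40.2 kcal/mol at PBE0-D3(BJ)/def2-SVP//B3LYP-D3(BJ)/def2-SVP in the gas phase, in electronic energy, between the separate, relaxed molecules of the two sides. The third brings a reaction energy of -36.9 kcal/mol at M06-2X/6-311+G(d,p)//B3LYP-D3(BJ)/def2-SVP in the gas phase, in electronic energy, between the separate, relaxed molecules of the two sides. The fourth brings a reaction energy of -32.5 kcal/mol at M06-2X/def2-TZVP//B3LYP-D3(BJ)/def2-SVP in the gas phase, in electronic energy, between the separate, relaxed molecules of the two sides.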